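How high is the barrier that this ring has to climb? We turn to the drawing.

`Cn1cc([S:7](=O)(=O)[N:6]2[CH2:1][CH2:2][C:3]([CH2:4][CH:5]3CC3)([CH2:8]NC(=O)c3ccc(Cl)cc3Cl)[CH2:9][CH2:10]2)nn1`

We see a piperidine whose nitrogen N6 carries a sulfonyl group at S7, and that group leads on to a methyl triazole. Across the ring, C3 holds a cyclopropylmethyl arm through C4 and, through C8, an amide arm ending in a dichlorophenyl ring. The moving part is the ring itself, C10-C9-C3-C2-C1-N6. What happens here is a piperidine ring leaving its chair. The chair is the one in which C8 on C3 is axial, C4 on C3 is equatorial and S7 on N6 is equatorial. The path starts from this chair, which need not be the lower one. The source of geometries and energies is the neural network potential OrbMol v2.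

The forecaster began from the familiar cost of taking a saturated six-membered ring out of its chair, with the ring torsions forced through eclipsed arrangements. The forecaster then reasoned that the flattened sulfonyl nitrogen carried smaller torsional penalties in its bonds to C1 and C10, leaving the ring softer near N6. The forecaster also noted that the axial C8 arm already pressed against the axial hydrogens on C1 and C10, and that twisting relieved part of this, lifting the start relative to the twist form. Against these savings the forecaster charged some cost at the barrier for the geminal pair on C3 passing eclipsed positions against the hydrogens on C2 and C9, while judging that the arms through C4 and C8 could rotate away. The forecaster also thought that the amide hydrogen on the C8 arm might approach a sulfonyl oxygen across the ring in the twist form, slightly stabilising the end point. On these grounds the forecaster settled on a barrier slightly below the parent value and a twist-boat moderately above the chair.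

Now we walk the computed path. From the chair the ring goes over to a boat-like form. The total pucker of the ring moves from 0.55 Å through 0.62 Å at the top to 0.70 Å. At the top the sum of the three bond angles at N6 comes to 360°; it is about 340° in the chair and about 360° in the boat-like form. The group joined through C3-C4 turns as well. The zero is the starting minimum, the scale gas-phase electronic energy. On this scale we read a barrier of 7.2 kcal/mol. Only one starting conformer was followed. Counted from the start, the final form is 6.0 kcal/mol higher. The profile also gives us a barrier of 1.2 kcal/mol for the way back. The potential was trained to reproduce ωB97M-V/def2-TZVPD results. We now hold the forecast up against these values. The guess for the barrier, 9.5 kcal/mol, lay 2.3 kcal/mol too high. For end minus start the guess was 4.5 kcal/mol, 1.5 kcal/mol too low. Other ways out of this chair, and the other chair, were not computed.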